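`CO[C@H:1]1[CH2:2][C:4](C(F)(F)F)=[N:7]1>>CO/[CH:1]=[N:7]/[C:4](C(F)(F)F)=[CH2:2]`

`CCC[C@H:1]1[CH2:2][C:4](C(F)(F)F)=[N:7]1>>CCC/[CH:1]=[N:7]/[C:4](C(F)(F)F)=[CH2:2]`

The two reactions shown share their class: either one, taken from left to right as drawn, is a four-electron ring opening of a 1-azetine.

The single change between the two structures is one group: methoxy in the methoxy member, propyl in the propyl member. On the left-hand side of each reaction stands a four-membered ring of three carbons and one nitrogen, with one carbon-nitrogen double bond in it. The ring atoms, taken in turn, are C1, C2, C4 and N7; the double bond joins C4 and N7, and C4 carries the trifluoromethyl group. On the right-hand side of each reaction stands an open chain, which runs from the changed group through C1, N7 and C4 to the methylene carbon C2. The bond changes are the same in both members. C1-C2 breaks. C2-C4 rises to a double bond. N7-C1 rises to a double bond. C4-N7 drops to a single bond. The changed group sits directly on C1 on both sides: on the left-hand side on an atom of the bond that breaks, on the right-hand side on an atom of the new double bond to N7. In the methoxy member an oxygen is the atom joined to C1, and in the propyl member a carbon.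

Lower means further towards the negative; at 1.0 kcal/mol or less apart, two reaction energies are too close to call; the level B3LYP-D3(BJ)/def2-SVP and electronic energy are common to the four reaction energies; for both members the reaction energy is taken between the reactant and the product, each at its lowest located minimum, right-hand side less left-hand side; the same structures, those optimised in the gas phase, are used in both media. The methoxy member has a reaction energy of -21.1 kcal/mol in the gas phase, the propyl member one of -9.8 kcal/mol: a difference of 11.3 kcal/mol, and the methoxy member lies lower. In a conductor-like polarizable continuum model of toluene the reaction energy of the methoxy member is -20.2 kcal/mol and that of the propyl member -9.5 kcal/mol, so that the methoxy member lies 10.7 kcal/mol lower. The difference, the propyl member's reaction energy less the methoxy member's, is itself a reaction energy: that of a formal exchange, the propyl member's reaction run forwards and the methoxy member's run backwards. The step from the gas phase to the conductor-like model of toluene changes the reaction energy of the methoxy member by +0.9 kcal/mol and that of the propyl member by +0.3 kcal/mol; that takes the difference from +11.3 kcal/mol to +10.7 kcal/mol: a change of 0.6 kcal/mol. Within the class (313 counted pairs from 264 reactions), one reaction energy shifts by 0.5 kcal/mol and a pair's difference by 0.2 kcal/mol (median sizes); in eight pairs out of ten the difference changes by 0.5 kcal/mol at most; a lower member is named in the gas phase in 232 pairs; in the conductor-like model of toluene that member stays lower in 225, gives way in none, and the call is too close in 7; this pair is part of that count. If a further pair from the class is to be judged, take the difference in the conductor-like model of toluene to be its value in the gas phase: within 0.5 kcal/mol of that value eight times out of ten; the lower member stays the lower in 225 of 232 pairs that can be ranked; the 0.2 kcal/mol of a difference compares with 0.5 kcal/mol for a reaction energy on its own: at least double; what is measured is the change of medium, not the error of the continuum model. In this pair the difference changes by 0.6 kcal/mol, outside the rule's 0.5 kcal/mol; the methoxy member stays the lower member, in the gas phase and in the conductor-like model of toluene.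

How often such an estimate holds was counted on some computed cases of the class; for further cases it may hold less often.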